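`COC(=O)[CH:9]=[N+:2]=[N-:1].C[C:7]#[CH:3]>>COC(=O)[C@H:9]1[N:2]=[N:1][C:7](C)=[CH:3]1`

`Clc1ccc([CH:9]=[N+:2]=[N-:1])cc1.C[C:7]#[CH:3]>>C[C:7]1=[CH:3][C@H:9](c2ccc(Cl)cc2)[N:2]=[N:1]1`

The two reactions shown share their class: either one, taken from left to right as drawn, is a 1,3-dipolar cycloaddition of a diazo compound to an alkyne.

The single change between the two reactions is the group on C9: a methoxycarbonyl group in the methoxycarbonyl member, a 4-chlorophenyl group in the 4-chlorophenyl member. On the left-hand side of each stand two separate molecules. One is the diazo compound, with the chain C9, N2, N1, double bonds C9-N2 and N2-N1, a formal positive charge on N2 and a formal negative charge on N1. The other, the same in both members, is the alkyne, whose triple bond C3-C7 has a hydrogen on C3 and a methyl group on C7. On the right-hand side stands one molecule with a five-membered ring of C9, N2, N1, C7 and C3, and the formal charges are gone. Two bonds are new in both members: C9-C3 forms, and N1-C7 forms. C9-N2 drops to a single bond, and C3-C7 is a double bond on the right-hand side. The varied group is bonded to C9 on both sides, directly on an atom whose bonds change. In the methoxycarbonyl member its carbonyl carbon is the atom attached to C9; in the 4-chlorophenyl member a ring carbon is, and the chlorine stands on the ring carbon opposite it.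

Lower means more negative or less positive, and a lower member is named only where the two differ by more than 1.0 kcal/mol; right-hand side less left-hand side, taken between the separate, relaxed molecules of the two sides: that is either member's reaction energy; the four reaction energies are electronic energies, computed for the gas phase; the same structures, those optimised at B3LYP-D3(BJ)/def2-SVP, are used at both levels. At B3LYP/def2-SVP the methoxycarbonyl member shows a reaction energy of -39.7 kcal/mol, the 4-chlorophenyl member one of -42.5 kcal/mol, so that the 4-chlorophenyl member lies 2.8 kcal/mol lower. At B3LYP-D3(BJ)/def2-SVP the reaction energy of the methoxycarbonyl member is -45.2 kcal/mol and that of the 4-chlorophenyl member -48.4 kcal/mol; the difference comes to 3.2 kcal/mol, and the lower value belongs to the 4-chlorophenyl member. The difference, the 4-chlorophenyl member's reaction energy less the methoxycarbonyl member's, is what a formal exchange would cost or give: the 4-chlorophenyl member's reaction forwards together with the methoxycarbonyl member's backwards. The shifts from B3LYP/def2-SVP to B3LYP-D3(BJ)/def2-SVP are -5.5 kcal/mol (the methoxycarbonyl member) and -5.9 kcal/mol (the 4-chlorophenyl member); with its sign, the difference is -2.8 kcal/mol before and -3.2 kcal/mol after the change, 0.4 kcal/mol apart. For 566 counted pairs from 491 reactions of the class, by size, reaction energies shift by 6.8 kcal/mol in the median and differences change by 0.8 kcal/mol; eight in ten differences change by no more than 1.6 kcal/mol; a lower member is named at B3LYP/def2-SVP in 415 pairs; at B3LYP-D3(BJ)/def2-SVP that member stays lower in 372, gives way in 7, and the call is too close in 36; the pairs counted for the class include this pair. Given a further pair from this class, the difference at B3LYP-D3(BJ)/def2-SVP can be put equal to the one at B3LYP/def2-SVP, a rule that is off by 1.6 kcal/mol or less eight times out of ten; of the 415 ranked pairs the ranking survives in 372; a difference changes by 0.8 kcal/mol in the median, a reaction energy on its own shifts by 6.8 kcal/mol: at least twice as much; the accuracy of either level is not what these counts test. The rule, applied to this pair, misses by 0.4 kcal/mol, within the 1.6 kcal/mol allowed; at B3LYP/def2-SVP as at B3LYP-D3(BJ)/def2-SVP, the lower reaction energy belongs to the 4-chlorophenyl member.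

How often such an estimate holds was counted on some computed cases of the class; for further cases it may hold less often.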